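At the reactant end of the path, before any bond has started to change, two separate molecules are present, and the whole step as drawn runs `Fc1ccccc1[C:6]#[N+:7][S-:5].[CH:3]#[CH:8]>>Fc1ccccc1-[c:6]1[n:7][s:5][cH:8][cH:3]1`. The step drawn here, read from left to right, is a 1,3-dipolar cycloaddition of a nitrile sulfide to an alkyne.

What is the first molecule? It is `Fc1ccccc1[C:6]#[N+:7][S-:5]`, and its reacting part is a chain of three atoms: C6, N7 and S5. C6 is joined to N7 by a triple bond, and N7 is joined to S5 by a single bond. N7 carries a formal positive charge and S5 a formal negative charge. S5 has no other bonded neighbour, which leaves it as the open end of the chain.

What does C6 carry? Its one further substituent is a benzene ring, attached through a single ring carbon. The ring carbon next to that one bears a fluorine atom, and the remaining four ring carbons each bear a hydrogen atom. Two ring carbons lie between the fluorine atom and C6.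

What is the second molecule? It is `[CH:3]#[CH:8]`, the alkyne. C3 and C8 are joined by a triple bond, and each of them bears one hydrogen atom and no other group. As drawn, its two ends carry the same substituent.

Which bonds form? There are two new bonds, each of them between one end of the chain and one alkyne carbon. C6-C3 forms at the carbon end of the chain, and S5-C8 forms at the sulfur end.

What becomes of the two triple bonds? C6-N7 is drawn as a triple bond in the reactant and as a ring bond in the product. C3-C8 is likewise drawn as a triple bond in the reactant and as a ring bond in the product. No drawn bond breaks in this step.

What does the product look like? It is `Fc1ccccc1-[c:6]1[n:7][s:5][cH:8][cH:3]1`, and it holds a new five-membered ring. Going round that ring, the atoms run C6, N7, S5, C8, C3 and back to C6. The fluorine-bearing benzene ring stays on C6, and C3 and C8 each keep their hydrogen atom. The formal charges of the reactant are absent from the product as drawn.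

A bond's progress is the share made of its change in Wiberg bond order from end to end of the path; the energies, electronic, in the gas phase, at B3LYP-D3(BJ)/def2-SVP, count from the complex of the two partners. The barrier comes to 12.9 kcal/mol, the reaction energy to -73.7 kcal/mol. At the saddle point C6-C3 measures 2.27 Å (bond order 0.24) and S5-C8 measures 2.76 Å (bond order 0.23).

On the mean the two forming bonds have come 19% of their way at the saddle point; the 205 steps of its class computed alike show a median of 18%, eight of ten between 16% and 20%: this step lies at the upper edge of that span. Cut in two at their median reaction energy, -75.4 kcal/mol, these steps part so: the more downhill half has its saddle points at a median of 17%, the other half at 19%: in this class the bonds have come less far at the saddle points of the more downhill steps; this step is of the less downhill half. Over 87 classes computed alike the classes' saddle points lie at a median of 27% in the most downhill third of the classes, by their median reaction energies (-107.9 kcal/mol to -31.5 kcal/mol), of 39% in the middle third and of 51% in the third at the uphill end (-9.5 kcal/mol to +39.7 kcal/mol); this step's class, at -75.4 kcal/mol, stands in the first third; for related steps textbooks know this direction, the more downhill the earlier the saddle point, as the Hammond postulate. This step's reaction energy is better taken from ωB97M-V/def2-TZVP, which on the same geometries gives -82.0 kcal/mol. At ωB97M-V/def2-TZVP the median reaction energy for this step's class would be about -83 kcal/mol in place of -75.4 kcal/mol.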